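A: The forecaster had the drawing of the step, the bonds that change, the level and the medium, and it had no number of the calculation. The drawing is `C/[CH:4]=[C:6](\N)[C:5](N)=[C:3](N)N>>C[CH:4]1[C:3](N)(N)[C:5](N)=[C:6]1N`.

B: Walk me through it. What is attached where?

A: The open chain runs from C4 through C6 and C5 to C3. C4 bears a methyl group and one hydrogen, C6 and C5 bear one amino group each, and C3 bears two amino groups. The drawn double bonds are C6-C4 and C5-C3, with the single bond C5-C6 between them.

B: And on the right of the arrow?

A: C3-C4 is a new bond, and it closes a four-membered ring of C3, C4, C6 and C5. C5-C6 rises to a double bond, while C5-C3 and C6-C4 each drop to a single bond. C3 is now saturated and still holds both amino groups.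

B: How did the forecaster read the amino groups on C3?

A: The forecaster reasoned that they would donate strongly into the conjugated chain and leave the open form well stabilised. It reasoned that they would lose this conjugation on a saturated C3. The forecaster expected the small ring to cost energy on top of that.

B: Where would that leave the energy of the closure?

A: The forecaster concluded that the step should be markedly uphill. It reasoned that a stabilised start and a destabilised end would both push the barrier up.

B: And the look of the transition state?

A: An uphill closure to a small ring should sit close to the product along the path, and the forecaster expected a late transition state for that reason. It expected a comparatively short forming bond as well.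

B: Now to the calculation. What kind of path does it find?

A: The calculation locates a saddle with a single imaginary frequency of 332i cm-1, and the path has a single stage.

B: Energies next, and on what footing?

A: For everything that follows, energies are given in electronic energy at ωB97M-V/def2-TZVP//B3LYP-D3(BJ)/def2-SVP in the gas phase, unless something else is named, and a barrier is counted from the minimum at the reactant end of the path. The closure comes with a reaction energy of 8.2 kcal/mol in electronic energy between the minima at the two ends of the path at ωB97M-V/def2-TZVP//B3LYP-D3(BJ)/def2-SVP in the gas phase.

B: How high is the climb?

A: With the saddle point and the minima on both sides kept as optimised at B3LYP-D3(BJ)/def2-SVP, the barrier in electronic energy above the minimum at the reactant end of the path in the gas phase comes to 36.7 kcal/mol at B3LYP-D3(BJ)/def2-SVP, 38.9 kcal/mol at M06-2X/def2-TZVP and 37.6 kcal/mol at ωB97M-V/def2-TZVP. The blind forecast of 42.0 kcal/mol for the barrier in electronic energy above the minimum at the reactant end of the path at ωB97M-V/def2-TZVP//B3LYP-D3(BJ)/def2-SVP in the gas phase came out 4.4 kcal/mol too high.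

B: Take the new bond. How long is it once the ring has closed?

A: The optimised structure has C3-C4 measuring 1.59 Å at the product end of the path.

B: And at the top of the path?

A: There the computed geometry has C3-C4 measuring 2.17 Å at the transition state. The forecast of 2.12 Å for C3-C4 came out 0.05 Å too short, which counts as a hit.

B: Now the electrons.

A: The bond orders are of Wiberg's kind, in the IAO basis and the charges are IAO charges, at B3LYP-D3(BJ)/def2-SVP. The two ends of the new bond come out as C3 with a charge of 0.24 e at the reactant end of the path and C3 with a charge of 0.24 e at the transition state. Its other end shows C4 with a charge of -0.27 e at the reactant end of the path and C4 with a charge of -0.24 e at the transition state.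

B: What do the four changing bonds carry?

A: The calculation assigns a C3-C4 bond order of 0.47, alongside a C6-C4 bond order of 1.22. The remaining two of the chain carry a C5-C3 bond order of 1.12 and a C5-C6 bond order of 1.48.

B: How far has the new bond come?

A: C3-C4 has covered 49% of the way to its product bond order.

B: And the position of the saddle along the path?

A: The blind forecast that the transition state would be late does not hold: the transition state is central.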